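Start with what is drawn. The azide `COC(=O)[N:9]=[N+:8]=[N-:5]` has a methoxycarbonyl group on N9, N8 in the middle and N5 at the bare end. The alkene `NC(=O)[CH:3]=[CH2:1]` has a primary amide on C3, and C1 is a plain methylene end. These two can join in two ways, and each way closes a five-membered ring. Both use the same three nitrogens and the same two alkene carbons; only the pairing differs.

One way, `COC(=O)[N:9]=[N+:8]=[N-:5].NC(=O)[CH:3]=[CH2:1]>>COC(=O)[N:9]1[N:8]=[N:5][C@@H:3](C(N)=O)[CH2:1]1`, puts the amide-bearing carbon C3 on the terminal nitrogen N5 and the methylene carbon C1 on N9. N9-C1 and N5-C3 form, and this is the substituted carbon at terminal nitrogen path. The other way, `COC(=O)[N:9]=[N+:8]=[N-:5].NC(=O)[CH:3]=[CH2:1]>>COC(=O)[N:9]1[N:8]=[N:5][CH2:1][C@@H:3]1C(N)=O`, puts C3 on N9 and C1 on N5. N9-C3 and N5-C1 form, and this is the substituted carbon at substituted nitrogen path. Each drawn product keeps the methoxycarbonyl group on ring nitrogen N9 and has a double bond between N8 and N5. What a chemist sees in the product is where the amide lands: beside N5 in one ring, beside N9 in the other.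

From the structures alone, the forecaster reasoned that the amide would polarise the double bond and give C1 the large empty-orbital coefficient. It mistakenly took the filled orbital of the azide to be concentrated on N5, though that orbital is larger on the substituted nitrogen N9, and from this premise it reasoned that N5 would pair with C1. That pairing should leave N9 to close onto C3. The forecaster thought that the two carbonyl groups brought next to each other would work against this pairing. The forecaster expected that the substituted carbon at substituted nitrogen path would have the lower barrier.

Barriers are counted from the separated molecules; unless something else is named they are given in electronic energy, in the gas phase, at ωB97M-V/def2-TZVP//B3LYP-D3(BJ)/def2-SVP. As to the two barriers, the blind forecast that the substituted carbon at substituted nitrogen path would have the lower barrier does not hold: the barrier in electronic energy above the separated molecules at ωB97M-V/def2-TZVP//B3LYP-D3(BJ)/def2-SVP in the gas phase on the substituted carbon at terminal nitrogen path, 17.5 kcal/mol, and that on the substituted carbon at substituted nitrogen path, 17.3 kcal/mol, are about the same.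

Now the saddle points. The reacting atoms form a ring of five atoms at each transition state, and each is s-cis: the non-reacting carbonyl group on C3 has its oxygen on the same side of its bond to C3 as the double bond C1-C3. For the progress of the new bonds, by bond order is meant the Wiberg bond order in the IAO basis, at B3LYP-D3(BJ)/def2-SVP.

In the calculation, N9-C1 at the transition state of the substituted carbon at terminal nitrogen path, 2.09 Å, is shorter than N5-C3, 2.24 Å. N9-C1 stands at 36% of its change in bond order at the transition state of the substituted carbon at terminal nitrogen path, and N5-C3 stands at 31% of its change in bond order. N9-C1 and N5-C3 are about equally far along at the transition state of the substituted carbon at terminal nitrogen path.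

Turning to the other pairing, N5-C1 at the transition state of the substituted carbon at substituted nitrogen path, 2.11 Å, is shorter than N9-C3, 2.19 Å. N9-C3 stands at 29% of its change in bond order at the transition state of the substituted carbon at substituted nitrogen path, and N5-C1 stands at 38% of its change in bond order.

With the two routes side by side, the barrier in electronic energy above the separated molecules at ωB97M-V/def2-TZVP//B3LYP-D3(BJ)/def2-SVP in the gas phase of the substituted carbon at substituted nitrogen path and that of the substituted carbon at terminal nitrogen path lie 0.2 kcal/mol apart, which counts as about the same. The substituted carbon at substituted nitrogen path and the substituted carbon at terminal nitrogen path lie too close to name a winner. As for where the saddle points stand between reactants and products, the transition state is early in both paths.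

Past the saddle points come the two rings, and the reaction energy in electronic energy between the separate, relaxed molecules of the two sides at ωB97M-V/def2-TZVP//B3LYP-D3(BJ)/def2-SVP in the gas phase on the substituted carbon at terminal nitrogen path, -32.4 kcal/mol, is higher than that on the substituted carbon at substituted nitrogen path, -33.7 kcal/mol. A final pair of barriers comes from the geometry calculations: the barrier in electronic energy above the separated molecules at B3LYP-D3(BJ)/def2-SVP in the gas phase on the substituted carbon at terminal nitrogen path, 10.4 kcal/mol, is higher than that on the substituted carbon at substituted nitrogen path, 8.8 kcal/mol.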